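`C[C:8]#[N+:9][S-:2].C[C:4](C)=[CH:6]C=O>>C[C:8]1=[N:9][S:2][C:4](C)(C)[C@H:6]1C=O`

`C[C:8]#[N+:9][S-:2].COC(=O)O[CH:6]=[C:4](C)C>>COC(=O)O[C@@H:6]1[C:8](C)=[N:9][S:2][C:4]1(C)C`

As drawn, from left to right, either reaction is a 1,3-dipolar cycloaddition of a nitrile sulfide to an alkene.

The formyl member and the methoxycarbonyloxy member differ in one group, the one on C6, an atom that gains a bond in the cycloaddition. In the formyl member that group is an aldehyde function, joined to C6 through its carbonyl carbon. In the methoxycarbonyloxy member it is a methyl carbonate, joined to C6 through an oxygen atom. C6 is an alkene carbon that also carries a hydrogen atom, and its partner in the double bond, C4, carries two methyl groups. The other molecule is the same in both members: a nitrile sulfide with a methyl group on C8, a formal positive charge on N9 and a formal negative charge on S2, which is bonded to N9. Two bonds form in each reaction: C8-C6 and S2-C4. C6-C4 drops to a single bond, and C8-N9, drawn triple in the nitrile sulfide, is drawn double in the product. No link between two atoms is lost. Each product is a neutral five-membered ring of C8, N9, S2, C4 and C6, in which C6 keeps its hydrogen atom and the changed group.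

The two barriers have the same kind of zero: the separated molecules; the energies in both media rest on the geometries optimised in the gas phase; all barriers here are electronic energies from one level, B3LYP-D3(BJ)/def2-SVP; gaps of 1.0 kcal/mol or less are left uncalled. The formyl member's barrier stands at 2.8 kcal/mol and the methoxycarbonyloxy member's at 8.1 kcal/mol in the gas phase; the formyl member's is the lower by 5.3 kcal/mol. In a conductor-like polarizable continuum model of acetonitrile the barrier is 7.4 kcal/mol for the formyl member and 12.2 kcal/mol for the methoxycarbonyloxy member; the gap is 4.8 kcal/mol, and the lower barrier is the formyl member's. The barriers move by +4.6 kcal/mol for the formyl member and by +4.1 kcal/mol for the methoxycarbonyloxy member between the gas phase and the conductor-like model of acetonitrile; with its sign, as the methoxycarbonyloxy member's barrier less the formyl member's, the gap reads +5.3 kcal/mol and then +4.8 kcal/mol: a move of 0.5 kcal/mol. Over 522 counted pairs, made of 364 reactions of this class, a gap moves by 0.6 kcal/mol in the median where a barrier moves by 2.9 kcal/mol (sizes alone), and by 1.2 kcal/mol or less in eight pairs of ten; the order that is called in the gas phase, in 284 pairs, stands in the conductor-like model of acetonitrile in 235, is turned round in 1 and is too close to call in 48; this pair is one of those counted. For a further pair of this class, take the gap in the gas phase as the estimate of the gap in the conductor-like model of acetonitrile, usually to within 1.2 kcal/mol; the barriers themselves move at least twice as far: 2.9 kcal/mol in the median against 0.6 kcal/mol; how true the continuum model is lies outside these numbers. Worked on this pair: a move of 0.5 kcal/mol, within the allowance of 1.2 kcal/mol; the pair's order holds: the formyl member has the lower barrier in the gas phase and in the conductor-like model of acetonitrile.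

How often such an estimate holds was counted on some computed cases of the class; for further cases it may hold less often.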